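`Cl[C:5]#[N+:1][O-:9].CS[C:3]1=[CH:4]C(=O)CCC1`

Let us put on the board the ring of atoms in which the bonds change: C5, N1, O9, C3 and C4, five atoms in all. Here is the reaction as drawn: `Cl[C:5]#[N+:1][O-:9].CS[C:3]1=[CH:4]C(=O)CCC1>>CS[C@:3]12CCCC(=O)[C@H:4]1[C:5](Cl)=[N:1][O:9]2`. As drawn, from left to right, this step is a 1,3-dipolar cycloaddition of a nitrile oxide to an alkene.

Take the molecule on the left, `Cl[C:5]#[N+:1][O-:9]`. C5 carries the chlorine and is triple-bonded to N1, and N1 is bonded to O9. N1 has the formal plus charge and O9 the formal minus charge. So this molecule brings a chain of three atoms to the ring: C5, N1 and O9. The other molecule, `CS[C:3]1=[CH:4]C(=O)CCC1`, is a six-membered ring. C3 carries the methylthio group and is double-bonded to C4, and C4 has one hydrogen and is joined to the carbonyl carbon of that ring. So this molecule brings two atoms: C3 and C4.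

Now the right side, `CS[C@:3]12CCCC(=O)[C@H:4]1[C:5](Cl)=[N:1][O:9]2`. Two bonds form: C5-C4 and O9-C3. They close a five-membered ring of C3, C4, C5, N1 and O9. C4-C3 drops to a single bond, and it is the edge that the new ring shares with the old one. C5 keeps its chlorine and stands in a double bond to N1. C3 now carries both the sulfur and O9.

The drawing leaves three things open: how high the climb is, where the transition state lies, and in what order the two new bonds arrive. We walk the path to find out.

For this walk, here the level is B3LYP-D3(BJ)/def2-SVP in the gas phase, energies are told in electronic energy and a barrier is measured from the complex of the two partners, save where something else is named. Likewise, the bond orders are of Wiberg's kind, in the IAO basis and the charges are IAO charges.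

Our eyes go to C5 and C4, and to O9 and C3. At 4% of the stretch of the path in which the bonds change, the electronic energy at B3LYP-D3(BJ)/def2-SVP in the gas phase is 6.9 kcal/mol above the complex of the two partners, with C5-C4 at 2.52 Å (bond order 0.07), O9-C3 at 2.69 Å (0.05).

How high is the climb? The calculation gives a 10.2 kcal/mol barrier in electronic energy above the complex of the two partners at B3LYP-D3(BJ)/def2-SVP in the gas phase. Beside it stands a 12.8 kcal/mol barrier in electronic energy above the complex of the two partners at ωB97M-V/def2-TZVP//B3LYP-D3(BJ)/def2-SVP in the gas phase.

Where does the transition state lie? Early or late is judged here by the bond orders: on average the two forming bonds have come 22% of their way at the transition state (early under 40%, late over 60%), which makes it early; the place on the way, in per cent of the stretch, is a second measure.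

Do C5-C4 and O9-C3 change together or one after the other? Along the path O9-C3 lags behind C5-C4. C5-C4 reaches half of its change at 39% of the stretch of the path in which the bonds change, and O9-C3 reaches half of its change at 61% of that stretch. The path runs in one stage.

Back at the board, we look again at C5-C4 and O9-C3. At 50% of the stretch of the path in which the bonds change, the electronic energy at B3LYP-D3(BJ)/def2-SVP in the gas phase is 1.3 kcal/mol above the complex of the two partners, with C5-C4 at 1.85 Å (bond order 0.67), O9-C3 at 2.27 Å (0.36). From the point at 50% of that stretch the energy has 38.1 kcal/mol yet to fall to the minimum at the product end of the path. The step has a reaction energy of -36.8 kcal/mol in electronic energy between the minima at the two ends of the path at B3LYP-D3(BJ)/def2-SVP in the gas phase. B3LYP-D3(BJ)/def2-SVP puts this step's reaction energy too high: on the same geometries ωB97M-V/def2-TZVP gives -47.8 kcal/mol.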